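Let us begin with the groups that sit on the reacting atoms. The azide `C[Si](C)(C)C[N:8]=[N+:6]=[N-:4]` has a trimethylsilylmethyl group on N8, the substituted nitrogen at one end of its chain of three nitrogens. N6 stands in the middle, and the terminal nitrogen N4 carries no group at all. The alkene `[CH2:5]=[CH:7]C` has its methyl group on C7, and C5 is a methylene end. We have two ends on each molecule, and we can pair them in two ways.

One pairing, drawn as `C[Si](C)(C)C[N:8]=[N+:6]=[N-:4].C[CH:7]=[CH2:5]>>C[Si](C)(C)C[N:8]1[N:6]=[N:4][C@@H:7](C)[CH2:5]1`, forms N8-C5 and N4-C7 and ends in `C[C@H]1CN(C[Si](C)(C)C)N=N1`. We call this the path with the substituted carbon at the terminal nitrogen. The other pairing, drawn as `C[Si](C)(C)C[N:8]=[N+:6]=[N-:4].C[CH:7]=[CH2:5]>>C[Si](C)(C)C[N:8]1[N:6]=[N:4][CH2:5][C@@H:7]1C`, forms N8-C7 and N4-C5 and ends in `C[C@H:7]1[CH2:5][N:4]=[N:6][N:8]1C[Si](C)(C)C`. We call this one the path with the substituted carbon at the substituted nitrogen. Each product is a ring of five atoms, made of the three nitrogens and the two alkene carbons. In each case two bonds form. On both drawings N8-N6 drops to a single bond, and the double bond between C5 and C7 drops to a single bond. The methyl-bearing carbon ends up bonded to N4 in one ring and to N8 in the other.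

What can we say from the drawings alone? The forecaster reasoned, mistakenly, that N4 would be the electron-rich end of an ordinary alkyl azide, with the larger share of the empty orbital on N8; in fact the substituted N8 is the electron-rich end, and the terminal N4 has the larger share of the empty orbital. The forecaster reasoned that the methyl group on C7 would push electron density toward C5, and, from that mistaken picture of the azide, that the best electronic match would pair C5 with N8 and C7 with N4. The forecaster argued that an early, asynchronous closure would pull the other way, and that the more polarizable end of the dipole would reach the methyl-bearing carbon. The forecaster thought that a methyl group next to the trimethylsilylmethyl group would cost something, and that the silyl group could rotate away. The forecaster expected that these preferences would nearly cancel, and that the two barriers would come out about the same.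

Energies are given in electronic energy at ωB97M-V/def2-TZVP//B3LYP-D3(BJ)/def2-SVP in the gas phase and a barrier is counted from the separated molecules, unless something else is named. The blind forecast that the two barriers would come out about the same holds: the barrier in electronic energy above the separated molecules at ωB97M-V/def2-TZVP//B3LYP-D3(BJ)/def2-SVP in the gas phase on the substituted carbon at substituted nitrogen path, 18.9 kcal/mol, and that on the substituted carbon at terminal nitrogen path, 19.5 kcal/mol, are about the same.

How far apart do the two saddle points lie? The barrier in electronic energy above the separated molecules at ωB97M-V/def2-TZVP//B3LYP-D3(BJ)/def2-SVP in the gas phase of the substituted carbon at terminal nitrogen path and that of the substituted carbon at substituted nitrogen path lie 0.6 kcal/mol apart, which counts as about the same. The substituted carbon at substituted nitrogen path and the substituted carbon at terminal nitrogen path lie too close to name a winner.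

Now we walk up each path to its saddle point, where the reacting atoms form a ring of five atoms. By bond order is meant the Wiberg bond order in the IAO basis, by charge the IAO charge, at B3LYP-D3(BJ)/def2-SVP. We start with the path that joins the substituted carbon to the terminal nitrogen: N8-C5 stands at 34% of its change in bond order at the transition state of the substituted carbon at terminal nitrogen path, and N4-C7 stands at 34% of its change in bond order. We turn to the path that joins the substituted carbon to the substituted nitrogen: N8-C7 stands at 32% of its change in bond order at the transition state of the substituted carbon at substituted nitrogen path, and N4-C5 stands at 35% of its change in bond order. At the transition state of the substituted carbon at substituted nitrogen path, N4-C5 and N8-C7 are about equally far along. Where do these saddle points stand on the way from the two molecules to the rings? The transition state is early in both paths.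

Next we write up the charges, beginning with the nitrogen ends. The two paths are about the same in the charge on N8 and the charge on N4, all at the transition state. For the carbons we set the two paths beside each other. The path with the substituted carbon at the substituted nitrogen has C5 with a charge of -0.30 e at the transition state of the substituted carbon at substituted nitrogen path and C7 with a charge of -0.08 e. The path with the substituted carbon at the terminal nitrogen has C5 with a charge of -0.26 e at the transition state of the substituted carbon at terminal nitrogen path and C7 with a charge of -0.13 e.

Then we go on to the two finished rings. The reaction energy in electronic energy between the separate, relaxed molecules of the two sides at ωB97M-V/def2-TZVP//B3LYP-D3(BJ)/def2-SVP in the gas phase on the substituted carbon at substituted nitrogen path, -33.6 kcal/mol, and that on the substituted carbon at terminal nitrogen path, -33.6 kcal/mol, are about the same.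

One more pair of barriers goes on the board. The barrier in electronic energy above the separated molecules at B3LYP-D3(BJ)/def2-SVP in the gas phase on the substituted carbon at substituted nitrogen path, 13.2 kcal/mol, and that on the substituted carbon at terminal nitrogen path, 13.8 kcal/mol, are about the same.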